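The first thought on seeing these two structures: the substituents would set the polarity of the whole thing.

The step drawn here, read from left to right, is a [2+2] cycloaddition of two ketenes to a 4-alkylidene beta-lactone (the diketene type). Partner A is `CCC(C)=[C:9]=[O:3]`, which bears O3 and C9, and partner B is `O=[C:4]=[CH:7]C(F)(F)F`, which bears C4 and C7. Reading the drawing: C9 and C4 are the central carbons of the two cumulenes. The ethyl and methyl groups sit on the carbon attached to C9, and C7 carries the trifluoromethyl group and a hydrogen. Two bonds form, C7-C9 and C4-O3. C7-C4 drops to a single bond. C9-O3 drops to a single bond as well. The drawn product has a four-membered ring, with a ring carbonyl and a carbon-carbon double bond outside the ring.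

Back to the forecaster's line of thought. The forecaster reasoned that the ethyl and methyl groups would push electron density into the cumulene of partner A. That push should make O3 a reasonable nucleophile and C9 less electrophilic. The trifluoromethyl group was thought to withdraw density strongly from partner B. C4 should then be very electrophilic, and C7 should be a poor nucleophile. The forecaster therefore expected the interaction of O3 with C4 to lead the way. C4-O3 should already be well advanced at the transition state, and C7-C9 should still be long. The forecaster reasoned that C7-C9 would require an electron-poor terminal carbon to engage the central carbon of an alkylated ketene. Because one bond would be well formed and the other barely begun, the forecaster judged that the transition state would be central overall. It also expected the cumulene units to be only partly bent there.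

As for the height, the forecaster reasoned that bending both ketenes and bringing two molecules together would carry an electronic cost. It thought the matched pairing of a nucleophilic partner A with a strongly electrophilic partner B would lower the barrier relative to a symmetric dimerisation. It expected the entropy penalty of bimolecular association to come on top.

Now the calculation, starting with the geometry. The path runs in one stage, and the saddle point on it has a single imaginary frequency of 521i cm-1. Both new bonds stretch in that mode: of the stretching of the two forming bonds in the imaginary mode, C7-C9 makes up 52%.

Take the carbon-carbon contact. The optimised structure has C7-C9 measuring 2.06 Å at the transition state. The forecast of 2.35 Å for C7-C9 is 0.29 Å longer than the calculated value. At the other end stands C7-C9 measuring 1.51 Å at the product end of the path.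

Now the carbon-oxygen contact. The same structure has C4-O3 measuring 1.97 Å at the transition state. The forecast of 1.75 Å for C4-O3 is 0.22 Å shorter than the calculated value. The closed ring has C4-O3 measuring 1.38 Å at the product end of the path.

Lengths alone leave open how much bonding is there, so on to the electronic side. Bond orders are Wiberg bond orders in the IAO basis and charges are IAO charges, at B3LYP-D3(BJ)/def2-SVP. The new bonds come in as C7-C9 with a bond order of 0.39 at the transition state and C4-O3 with a bond order of 0.30. Alongside them stand C7-C4 with a bond order of 1.30 and C9-O3 with a bond order of 1.49.

How far along is the structure as a whole? C7-C9 has made 39% of its change in bond order, and C4-O3 has made 29% of its change in bond order. The forecast that C4-O3 would lead does not hold: by bond order, C7-C9 is ahead. On average the two forming bonds stand at 34% of their change in bond order. The blind forecast that the transition state would be central does not hold: the transition state is early.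

Then the charges. Between the molecules, partner A has taken up 0.12 e of charge at the transition state, and partner B has given up 0.12 e of charge at the transition state. Atom by atom, the path starts with a charge of -0.30 e on O3 at the reactant end of the path and reaches a charge of -0.41 e on O3 at the transition state. The matching pair of values for the other end of that new bond is a charge of 0.47 e on C4 at the reactant end of the path and a charge of 0.52 e on C4 at the transition state.

Last come the energies. The level is ωB97M-V/def2-TZVP//B3LYP-D3(BJ)/def2-SVP in the gas phase and the energies are given in free energy (low modes after Grimme, 1 atm), unless something else is named; a barrier is counted from the separated molecules. For the whole step the calculation has a -13.4 kcal/mol reaction energy in free energy (low modes after Grimme, 1 atm) between the separate, relaxed molecules of the two sides at ωB97M-V/def2-TZVP//B3LYP-D3(BJ)/def2-SVP in the gas phase. The climb to the saddle point comes out as a 41.6 kcal/mol barrier in free energy (low modes after Grimme, 1 atm) above the separated molecules at ωB97M-V/def2-TZVP//B3LYP-D3(BJ)/def2-SVP in the gas phase. The blind forecast of 26.0 kcal/mol for the barrier in free energy (low modes after Grimme, 1 atm) above the separated molecules at ωB97M-V/def2-TZVP//B3LYP-D3(BJ)/def2-SVP in the gas phase lies 15.6 kcal/mol under the calculated value.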